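`C/[C:6]([CH3:7])=[CH:8]/[CH:5]=[N:4]/c1cc(F)cc(F)c1`

Notes on one swapped group. N4 carries a 3,5-difluorophenyl group in one member and a cyclopropyl group in the other. The chain C7, C6, C8, C5, N4 is drawn alike in both, with C7 one of the two methyl carbons on C6 and C5 the carbon next to N4. The 3,5-difluorophenyl member is drawn as `C/[C:6]([CH3:7])=[CH:8]/[CH:5]=[N:4]/c1cc(F)cc(F)c1>>C[C:6](=[CH2:7])/[CH:8]=[CH:5]\[NH:4]c1cc(F)cc(F)c1`. The cyclopropyl member is drawn as `C/[C:6]([CH3:7])=[CH:8]/[CH:5]=[N:4]/C1CC1>>C[C:6](=[CH2:7])/[CH:8]=[CH:5]\[NH:4]C1CC1`. Reading across the arrow, H7 leaves C7 and lands on N4: H7-C7 breaks and H7-N4 forms. C7-C6 rises to a double bond, C8-C5 rises to a double bond, C6-C8 drops to a single bond and C5-N4 drops to a single bond. The varied group stands directly on an atom that gains a bond.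

The forecaster pictured N4 acting partly as a base toward H7. The forecaster reasoned that a freely available lone pair on N4 would ease the shift, and that anything draining it would hinder the shift. It judged the cyclopropyl group to be mildly electron-releasing through its bent bonds. It thought the 3,5-difluorophenyl ring would draw the lone pair into itself, with the two fluorine atoms pulling further. The forecaster concluded that the cyclopropyl member would have the lower barrier, and it guessed a figure for the gap.

Barriers are counted from the reactant at its lowest located minimum; unless something else is named they are given in electronic energy, in the gas phase, at ωB97M-V/def2-TZVP//B3LYP-D3(BJ)/def2-SVP. The blind forecast that the cyclopropyl member would have the lower barrier does not hold: the barrier in electronic energy above the reactant at its lowest located minimum at ωB97M-V/def2-TZVP//B3LYP-D3(BJ)/def2-SVP in the gas phase for the cyclopropyl member, 32.4 kcal/mol, is higher than that for the 3,5-difluorophenyl member, 29.0 kcal/mol. On the size of the gap, the blind forecast of 2.0 kcal/mol for the gap by which the cyclopropyl member would lie below the other, both barriers taken in electronic energy above the reactant at its lowest located minimum at ωB97M-V/def2-TZVP//B3LYP-D3(BJ)/def2-SVP in the gas phase, came out 5.4 kcal/mol too large. Member against member, the barrier in electronic energy above the reactant at its lowest located minimum at ωB97M-V/def2-TZVP//B3LYP-D3(BJ)/def2-SVP in the gas phase of the 3,5-difluorophenyl member lies 3.4 kcal/mol below that of the cyclopropyl member.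

Now the transition states. The bond orders are of Wiberg's kind, in the IAO basis and the charges are IAO charges, at B3LYP-D3(BJ)/def2-SVP. The transition state is central in both members. The group stands on N4. The next bonds to ask about are H7-N4 and H7-C7. Looking at the 3,5-difluorophenyl member, H7-C7 and H7-N4 are about equally far along at the transition state of the 3,5-difluorophenyl member. On N4 itself, the 3,5-difluorophenyl member shows a charge of -0.25 e on N4 at the transition state of the 3,5-difluorophenyl member and the cyclopropyl member shows a charge of -0.27 e on N4 at the transition state of the cyclopropyl member. The two members are about the same in the mean share of their change in bond order that the two forming and breaking bonds have made, the charge on H7, the charge on C7 and the synchronicity, all at the transition state.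

The step ends at `C=C(C)/C=C\Nc1cc(F)cc(F)c1` and `C=C(C)/C=C\NC1CC1`. On the energy of that end, the reaction energy in electronic energy between the reactant and the product, each at its lowest located minimum at ωB97M-V/def2-TZVP//B3LYP-D3(BJ)/def2-SVP in the gas phase for the cyclopropyl member, 5.8 kcal/mol, is higher than that for the 3,5-difluorophenyl member, 2.0 kcal/mol. For the level that made the geometries, the barrier in electronic energy above the reactant at its lowest located minimum at B3LYP-D3(BJ)/def2-SVP in the gas phase for the 3,5-difluorophenyl member, 25.1 kcal/mol, is lower than that for the cyclopropyl member, 28.6 kcal/mol.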